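What happens in the step `[H]/[N:9]=[C:3](/[C:8](N)=[CH:7]\C)[N:5](C)C>>C[CH:7]([C:8](N)=[C:3]=[NH:9])[N:5](C)C`, how high is its barrier, and what does its transition state look like?

The forecaster thought of a dimethylamino group migrating along a three-carbon chain, and it reasoned that N5 would leave C3 and attach to C7. You can follow that thought on the drawing, so let us read it slowly. On the left, N5 is bonded to C3, which also bears N9 and C8. C8 carries an amino group and a double bond to C7, and C7 carries a methyl group. On the right, N5 is bonded to C7, and C8, C3 and N9 are linked by two double bonds in a row. The chain is C3, C8 and C7, with C8 in the middle, so N5 moves from one end of it to the other. N5-C7 forms and N5-C3 breaks, while C8-C7 drops to a single bond and C3-C8 rises to a double bond.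

The next question for a forecaster would be how the nitrogen could make that move. The forecaster reasoned that the lone pair on N5 would open a route through a bridged geometry. It pictured N5 above the C3-C8-C7 unit, partly bonded to both ends. It thought that the amino group on C8 and the nitrogen N9 would help to stabilize such an array. Both partial bonds should be long, since the nitrogen would have to reach across the whole fragment.

The energy balance would come next. The forecaster judged that a conjugated chain would give way to one with an isolated saturated carbon, and it expected the step to cost energy. From that cost it inferred a transition state lying toward the product side. The new N5-C7 bond should be the further developed of the two, and what remained of N5-C3 should be stretched beyond it. The forecaster argued that a strong carbon-nitrogen bond would have to break at C3 with limited charge stabilization, and it concluded that this bond and the energy cost would set the barrier.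

With those expectations laid out, we can turn to the calculation and take one question at a time. One convention covers all that comes now: energies are given in electronic energy at B3LYP-D3(BJ)/def2-SVP in the gas phase, unless something else is named, and a barrier is counted from the minimum at the reactant end of the path.

How high is the climb? The calculation gives a barrier of 65.1 kcal/mol in electronic energy above the minimum at the reactant end of the path at B3LYP-D3(BJ)/def2-SVP in the gas phase. The blind forecast of 36.0 kcal/mol for the barrier in electronic energy above the minimum at the reactant end of the path at B3LYP-D3(BJ)/def2-SVP in the gas phase came out 29.1 kcal/mol too low. The step as a whole carries a reaction energy in electronic energy between the minima at the two ends of the path at B3LYP-D3(BJ)/def2-SVP in the gas phase that comes to 30.0 kcal/mol.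

Now to the geometry, one bond at a time. Take the bond being made. It finishes with N5-C7 measuring 1.45 Å at the product end of the path. The optimised structure has N5-C7 measuring 1.90 Å at the transition state. The forecast of 2.05 Å for N5-C7 came out 0.15 Å too long, which counts as a hit.

Turn next to the bond being lost. It begins with N5-C3 measuring 1.39 Å at the reactant end of the path. The computed saddle has N5-C3 measuring 1.53 Å at the transition state. The forecast of 2.15 Å for N5-C3 came out 0.62 Å too long. Setting the two side by side, N5-C3 at the transition state, 1.53 Å, is shorter than N5-C7, 1.90 Å.

What moves as the molecule crosses the top? The motion there has a single imaginary frequency of 601i cm-1. Of the stretching of the two forming and breaking bonds in the imaginary mode, N5-C7 makes up 97%.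

Two terms are needed for the last question: by bond order is meant the Wiberg bond order in the IAO basis, by charge the IAO charge. With those in hand, we can ask how far each bond has come. The two bonds to N5 stand at an N5-C7 bond order of 0.55 at the transition state and an N5-C3 bond order of 0.85. The three bonds of the chain carry a C8-C7 bond order of 1.19, a C3-C8 bond order of 1.30 and a C3-N9 bond order of 1.66. N5-C7 has made 54% of its change in bond order, while N5-C3 has made 26% of its change in bond order. The two forming and breaking bonds have made 40% of their change in bond order on average.

As for the course of the path, the path runs in two stages through a single transition state, with no minimum between them. Along the path N5-C7 changes before N5-C3. Its timing comes with a synchronicity of 0.65 at the transition state. That leaves the place of the crossing along the path: the blind forecast that the transition state would be late does not hold: this is a central transition state.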